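At the reactant end of the path every bond stands as drawn on the left of this scheme: `CC(C)(C)[CH:4]=[N+:7]=[N-:1].c1cc([C:2]#[CH:5])co1>>CC(C)(C)[C@H:4]1[N:7]=[N:1][C:2](c2ccoc2)=[CH:5]1`. As drawn, from left to right, this step is a 1,3-dipolar cycloaddition of a diazo compound to an alkyne. The first partner is `CC(C)(C)[CH:4]=[N+:7]=[N-:1]`. Its reacting chain runs C4, N7, N1: C4 carries one hydrogen and the tert-butyl group, N7 bears the formal positive charge, and N1, the terminal nitrogen, bears the formal negative charge. The second partner is `[CH:5]#[C:2]c1ccoc1`. Its triple bond joins C5, which carries one hydrogen, to C2, which carries the furan ring. The furan ring and the tert-butyl group stay attached through the same atoms on both sides of the scheme.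

Reading across to `CC(C)(C)[C@@H:4]1[CH:5]=[C:2](c2ccoc2)[N:1]=[N:7]1`, two bonds form: C4-C5 joins the carbon of the diazo compound to the hydrogen-bearing alkyne carbon, and N1-C2 joins the terminal nitrogen to the alkyne carbon that carries the furan ring. These two new bonds close a ring of five atoms, C4, C5, C2, N1 and N7. C4-N7, drawn as a double bond on the left, drops to a single bond. C5-C2 drops to a double bond, the one carbon-carbon double bond of the new ring. The formal charges on N7 and N1 are gone on the right, and C4 carries four single bonds there.

Along the path, the distances to look at are those from C4 to C5 and from N1 to C2. Energies and bond orders need a convention. Here the level is B3LYP-D3(BJ)/def2-SVP in the gas phase, energies are told in electronic energy and a barrier is measured from the complex of the two partners, save where something else is named. Bond orders are Wiberg bond orders in the IAO basis and charges are IAO charges.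

For these two pairs of atoms, the point at 24% of the stretch of the path in which the bonds change has an electronic energy at B3LYP-D3(BJ)/def2-SVP in the gas phase of 15.7 kcal/mol above the complex of the two partners, with 2.33 Å for C4-C5 (bond order 0.22), 2.48 Å for N1-C2 (0.16). Where does the transition state lie? The transition state is reached at 31% of the stretch of the path in which the bonds change. How high does it stand above the complex? The calculation gives a 16.3 kcal/mol barrier above the complex of the two partners, in electronic energy at B3LYP-D3(BJ)/def2-SVP in the gas phase. Beside it stands an 18.5 kcal/mol barrier above the complex of the two partners, in electronic energy at ωB97M-V/def2-TZVP//B3LYP-D3(BJ)/def2-SVP in the gas phase. Is this transition state early or late? Early or late is judged here by the bond orders: on average the two forming bonds have come 25% of their way at the transition state (early under 40%, late over 60%), which makes it early; the place on the way, in per cent of the stretch, is a second measure. The path runs in one stage.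

Attention returns to C4-C5 and N1-C2, where the point at 98% of the stretch of the path in which the bonds change has an electronic energy at B3LYP-D3(BJ)/def2-SVP in the gas phase of 38.4 kcal/mol below the complex of the two partners, with 1.54 Å for C4-C5 (bond order 1.01), 1.57 Å for N1-C2 (0.97). The point at 98% of that stretch is not the path's end: its energy stands 12.8 kcal/mol above the minimum at the product end of the path. The step has a reaction energy that comes to -51.2 kcal/mol between the minima at the two ends of the path, in electronic energy at B3LYP-D3(BJ)/def2-SVP in the gas phase.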